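In the dipole `C[N+:8](=[CH2:1])[N-:9]C(=O)c1ccccc1`, N8 carries the positive charge, a methyl group and a double bond to the methylene end C1, while N9 carries the negative charge and a benzoyl group. In the alkyne `FC(F)[C:5]#[CH:2]`, C5 bears the difluoromethyl group and C2 bears a hydrogen. The step as drawn is `C[N+:8](=[CH2:1])[N-:9]C(=O)c1ccccc1.FC(F)[C:5]#[CH:2]>>C[N:8]1[CH2:1][C:5](C(F)F)=[CH:2][N:9]1C(=O)c1ccccc1`. The new bonds are C1-C5 and N9-C2. The product holds a five-membered ring with both nitrogens and a carbon-carbon double bond.

The step drawn here, read from left to right, is a 1,3-dipolar cycloaddition of an azomethine imine to an alkyne.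

The forecaster reasoned that the benzoyl group would draw negative charge away from N9 and leave the dipole somewhat deactivated. The difluoromethyl group was expected to make the alkyne a better electron acceptor. Mild activation on both partners and the lost conjugation of the benzoyl group with the nitrogen lone pair should push the barrier somewhat above the lowest cases. The forecaster judged that turning one pi bond of the alkyne and the charge separation of the dipole into two strong sigma bonds would make the step exothermic.

The setting, unless another is named: electronic energy, ωB97M-V/def2-TZVP//B3LYP-D3(BJ)/def2-SVP, the gas phase, with a barrier measured from the separated molecules. The calculation finds a barrier that comes to 6.1 kcal/mol in electronic energy above the separated molecules at ωB97M-V/def2-TZVP//B3LYP-D3(BJ)/def2-SVP in the gas phase. The blind forecast of 14.0 kcal/mol for the barrier in electronic energy above the separated molecules at ωB97M-V/def2-TZVP//B3LYP-D3(BJ)/def2-SVP in the gas phase proved 7.9 kcal/mol too high.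

The bare electronic energy is only the first kind of energy. Adding the zero-point term gives a barrier that comes to 6.9 kcal/mol in electronic energy with zero-point energy above the separated molecules at ωB97M-V/def2-TZVP//B3LYP-D3(BJ)/def2-SVP in the gas phase. Next comes a barrier that comes to 6.6 kcal/mol in enthalpy above the separated molecules at ωB97M-V/def2-TZVP//B3LYP-D3(BJ)/def2-SVP in the gas phase. The step to free energy yields a barrier that comes to 19.3 kcal/mol in free energy (harmonic, 1 atm) above the separated molecules at ωB97M-V/def2-TZVP//B3LYP-D3(BJ)/def2-SVP in the gas phase.

The treatment of low modes after Grimme places the entropy of each vibration between that of a harmonic oscillator and that of a free rotor, closer to the rotor the softer the vibration, while zero-point energy and enthalpy stay harmonic. This treatment leads to a barrier that comes to 20.4 kcal/mol in free energy (low modes after Grimme, 1 atm) above the separated molecules at ωB97M-V/def2-TZVP//B3LYP-D3(BJ)/def2-SVP in the gas phase.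

The standard state is the remaining choice. The harmonic treatment then has a barrier that comes to 17.4 kcal/mol in free energy (harmonic, 1 M) above the separated molecules at ωB97M-V/def2-TZVP//B3LYP-D3(BJ)/def2-SVP in the gas phase. The Grimme treatment has a barrier that comes to 18.5 kcal/mol in free energy (low modes after Grimme, 1 M) above the separated molecules at ωB97M-V/def2-TZVP//B3LYP-D3(BJ)/def2-SVP in the gas phase.

The level of theory is a separate matter. Level after level on the same structures (the saddle point and the minima on both sides, from B3LYP-D3(BJ)/def2-SVP), the barrier in electronic energy above the separated molecules in the gas phase reads 2.2 kcal/mol at B3LYP-D3(BJ)/def2-SVP, 9.8 kcal/mol at B3LYP/6-31G(d), 3.8 kcal/mol at M06-2X/6-31G(d) and 6.1 kcal/mol at ωB97M-V/def2-TZVP. Taking the level of the geometries as reference, going from B3LYP-D3(BJ)/def2-SVP to B3LYP/6-31G(d)//B3LYP-D3(BJ)/def2-SVP, in electronic energy in the gas phase, raises the barrier, counted from the separated molecules, by 7.6 kcal/mol. Going from B3LYP-D3(BJ)/def2-SVP to M06-2X/6-31G(d)//B3LYP-D3(BJ)/def2-SVP, in electronic energy in the gas phase, raises the barrier, counted from the separated molecules, by 1.6 kcal/mol.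

The barrier, counted from the separated molecules, rises by 3.4 kcal/mol on the way from the gas phase into a conductor-like polarizable continuum model of acetonitrile, at B3LYP-D3(BJ)/def2-SVP, in electronic energy, and the barrier, counted from the separated molecules, rises by 2.7 kcal/mol on the way from the gas phase into the SMD (solvation model based on density) continuum model of acetonitrile, at B3LYP-D3(BJ)/def2-SVP, in electronic energy. The barrier, counted from the separated molecules, rises by 1.8 kcal/mol on the way from the gas phase into a conductor-like polarizable continuum model of toluene, at B3LYP-D3(BJ)/def2-SVP, in electronic energy, and the barrier, counted from the separated molecules, rises by 1.2 kcal/mol on the way from the gas phase into the SMD (solvation model based on density) continuum model of toluene, at B3LYP-D3(BJ)/def2-SVP, in electronic energy.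

The step leads on to its product. The step has a reaction energy that comes to -56.8 kcal/mol in electronic energy between the minima at the two ends of the path at ωB97M-V/def2-TZVP//B3LYP-D3(BJ)/def2-SVP in the gas phase. The geometry level assigns it a reaction energy that comes to -56.0 kcal/mol in electronic energy between the minima at the two ends of the path at B3LYP-D3(BJ)/def2-SVP in the gas phase. Its overall balance shows a reaction energy that comes to -65.4 kcal/mol in electronic energy between the separate, relaxed molecules of the two sides at ωB97M-V/def2-TZVP//B3LYP-D3(BJ)/def2-SVP in the gas phase. The blind forecast of -52.0 kcal/mol for the reaction energy in electronic energy between the separate, relaxed molecules of the two sides at ωB97M-V/def2-TZVP//B3LYP-D3(BJ)/def2-SVP in the gas phase proved 13.4 kcal/mol too high.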